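When `N#Cc1cccc([C:1]#[N+:7][O-:8])c1` meets `CCO[C:3]#[CH:9]`, which carbon of the carbon-carbon triple bond ends up joined to C1?

Start with what the drawings settle. C1 carries the cyanophenyl ring and is triple-bonded to N7, which bears a formal plus charge and is joined to O8, which bears a formal minus charge. In the partner, C3 carries the ethoxy group and C9 carries a hydrogen. Both ends of the three-atom unit C1, N7, O8 can reach the two alkyne carbons, and a ring of five atoms closes over all of them. Two new bonds form on either route, and they can pair up in two ways.

One pairing joins C1 to C3 and O8 to C9, as in `N#Cc1cccc([C:1]#[N+:7][O-:8])c1.CCO[C:3]#[CH:9]>>CCO[c:3]1[c:1](-c2cccc(C#N)c2)[n:7][o:8][cH:9]1`. This is the substituted carbon at carbon path: in its product the ethoxy-bearing carbon stands next to the carbon with the cyanophenyl ring. The other pairing joins C1 to C9 and O8 to C3, as in `N#Cc1cccc([C:1]#[N+:7][O-:8])c1.CCO[C:3]#[CH:9]>>CCO[c:3]1[o:8][n:7][c:1](-c2cccc(C#N)c2)[cH:9]1`. This is the substituted carbon at oxygen path: in its product the ethoxy-bearing carbon is bonded to the ring oxygen. Three things are open. How far have the new bonds come at each transition state? What barrier does each path have? And what distinguishes the two transition states?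

Take the first pairing. Its reacting atoms form a ring of five atoms at the transition state, and the new bonds there are still partial. To put a figure on that, bond orders are Wiberg bond orders in the IAO basis, at B3LYP-D3(BJ)/def2-SVP. In the optimised structure, C1-C3 stands at 22% of its change in bond order at the transition state of the substituted carbon at carbon path, and O8-C9 stands at 18% of its change in bond order. This structure comes with a synchronicity of 0.91 at the transition state of the substituted carbon at carbon path.

Now the second pairing, whose transition state also holds a ring of five reacting atoms. Here C1-C9 stands at 24% of its change in bond order at the transition state of the substituted carbon at oxygen path, and O8-C3 stands at 10% of its change in bond order. The calculation assigns this structure a synchronicity of 0.57 at the transition state of the substituted carbon at oxygen path.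

What barrier goes with each of these structures? For all the energies here, what follows is electronic energy at ωB97M-V/def2-TZVP on geometries from B3LYP-D3(BJ)/def2-SVP in the gas phase, with each barrier counted from the separated molecules, wherever nothing else is named. Setting the two paths side by side, going from the substituted carbon at carbon path to the substituted carbon at oxygen path lowers the barrier in electronic energy above the separated molecules at ωB97M-V/def2-TZVP//B3LYP-D3(BJ)/def2-SVP in the gas phase by 2.0 kcal/mol, from 15.0 kcal/mol to 13.0 kcal/mol. The substituted carbon at oxygen path is favoured over the substituted carbon at carbon path, of the paths computed.

Do the two transition states differ in where they stand along the path? The transition state is early in both paths, and the mean share of their change in bond order that the two forming bonds have made at the transition state of the substituted carbon at carbon path, 20%, and that at the transition state of the substituted carbon at oxygen path, 17%, are about the same.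

How evenly do the two new bonds progress in each? The synchronicity at the transition state of the substituted carbon at oxygen path, 0.57, is smaller than that at the transition state of the substituted carbon at carbon path, 0.91.

What of the two products, `CCOc1conc1-c1cccc(C#N)c1` and `CCOc1cc(-c2cccc(C#N)c2)no1`? Both hold the same five ring atoms, joined in a different order. The reaction energy in electronic energy between the separate, relaxed molecules of the two sides at ωB97M-V/def2-TZVP//B3LYP-D3(BJ)/def2-SVP in the gas phase on the substituted carbon at carbon path, -89.4 kcal/mol, is higher than that on the substituted carbon at oxygen path, -96.2 kcal/mol.

One question remains: what do the two barriers come to at the level used for the geometries? In the calculation, the barrier in electronic energy above the separated molecules at B3LYP-D3(BJ)/def2-SVP in the gas phase on the substituted carbon at oxygen path, 6.7 kcal/mol, is lower than that on the substituted carbon at carbon path, 10.3 kcal/mol.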